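We start from the forecaster's first look at the structures. Here they are, written across the top of the board: `C[C@:5]12[CH:4]=[CH:1][C@H:9]([CH2:3][CH2:11]1)[C:2](C#N)=[C:10]2C#N>>C[c:5]1[cH:4][cH:1][cH:9][c:2](C#N)[c:10]1C#N.[CH2:3]=[CH2:11]`. The step drawn here, read from left to right, is a retro-Diels-Alder loss of an alkene from a bicyclooctadiene to an arene.

Let us read the drawing slowly before we touch anything else. The six carbons C5, C4, C1, C9, C2 and C10 make up one ring of the bicycle. C3 and C11 form the two-carbon bridge between the bridgeheads C5 and C9. C5 carries the methyl group and C9 a hydrogen, while C2 and C10 each carry a cyano group. Two bonds break, C5-C11 and C9-C3. The bridge comes away as `C=C`. The ring carbons end up in `Cc1cccc(C#N)c1C#N`.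

What would somebody with only this drawing say? The forecaster reasoned that the product gained a full aromatic sextet and that ethylene came free, so the step should be strongly exergonic. The forecaster concluded that the transition state should lie toward the reactant side and be early. The forecaster argued that ethylene was a poor leaving fragment and that both bonds had to break together. It reasoned that the new ring and the two cyano groups would bring the barrier down. The forecaster thought that the methyl group on the quaternary carbon C5 would weaken C5-C11. It expected C5-C11 to be stretched somewhat beyond C9-C3 at the saddle point.

With those expectations on the left of the board, we turn to the calculation on the right. How long are the two bonds in the molecule as drawn? The optimised reactant has a C5-C11 distance of 1.58 Å at the reactant end of the path and a C9-C3 distance of 1.57 Å. Now we move to the top of the pass. The calculation locates the saddle point with a single imaginary frequency of 532i cm-1. How stretched is each bond up there? The optimised structure has a C5-C11 distance of 2.13 Å at the transition state. The forecast of 2.22 Å for C5-C11 turned out 0.09 Å too long, which counts as a hit. The partner bond comes next, with a C9-C3 distance of 2.09 Å. The forecast of 2.12 Å for C9-C3 turned out 0.03 Å too long, which counts as a hit. Written side by side on the board, C5-C11 at the transition state, 2.13 Å, is longer than C9-C3, 2.09 Å. Looking at the motion across the saddle point, we see that C5-C11 makes up 45% of the stretching of the two breaking bonds in the imaginary mode, and C9-C3 makes up 55% of the stretching of the two breaking bonds in the imaginary mode.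

Distances tell us only part of what we want, so we bring in the electrons. Charges are IAO charges and bond orders are Wiberg bond orders in the IAO basis, at B3LYP-D3(BJ)/def2-SVP. Turning to the two breaking bonds, the bond order of C5-C11 at the transition state, 0.44, and that of C9-C3, 0.47, are about the same. What about the ring? Going around it, the saddle point shows a C5-C4 bond order of 1.19 at the transition state, a C5-C10 bond order of 1.15 and a C1-C9 bond order of 1.20. The remaining ring bonds carry a C9-C2 bond order of 1.17, a C4-C1 bond order of 1.68 and a C2-C10 bond order of 1.47. Between the two bridge carbons we find a C3-C11 bond order of 1.43. We also write down C5 with a charge of 0.04 e at the reactant end of the path beside C5 with a charge of 0.06 e at the transition state. For the bridge carbon C3 the pair is C3 with a charge of -0.23 e at the reactant end of the path and C3 with a charge of -0.26 e at the transition state.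

How far has each breaking bond come? C5-C11 has made 53% of its change in bond order, and C9-C3 has made 50% of its change in bond order. The two breaking bonds have made 51% of their change in bond order on average. As to where the saddle point sits on the path, the blind forecast that the transition state would be early does not hold: this is a central transition state. C5-C11 and C9-C3 are about equally far along at the transition state, and the path runs in one stage.

That leaves the heights, so we clear a corner of the board for energies. Unless something else is named, barriers are counted from the minimum at the reactant end of the path and given in free energy (harmonic, 1 M), in the gas phase, at ωB97M-V/def2-TZVP//B3LYP-D3(BJ)/def2-SVP. Taking the step from one end to the other, we have a reaction energy of -7.5 kcal/mol in free energy (harmonic, 1 M) between the minima at the two ends of the path at ωB97M-V/def2-TZVP//B3LYP-D3(BJ)/def2-SVP in the gas phase. What does a surrounding continuum do to the pass? Going from the gas phase to a conductor-like polarizable continuum model of acetonitrile at B3LYP-D3(BJ)/def2-SVP, in electronic energy, lowers the barrier, counted from the reactant at its lowest located minimum, by 1.1 kcal/mol. Going from the gas phase to the SMD (solvation model based on density) continuum model of toluene at B3LYP-D3(BJ)/def2-SVP, in electronic energy, moves the barrier, counted from the reactant at its lowest located minimum, by 0.2 kcal/mol: the two values count as about the same.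

Last comes the climb itself, written out in one line. With the saddle point and the minima on both sides kept as optimised at B3LYP-D3(BJ)/def2-SVP, the barrier in free energy (harmonic, 1 M) above the minimum at the reactant end of the path in the gas phase comes to 25.8 kcal/mol at B3LYP-D3(BJ)/def2-SVP, 29.6 kcal/mol at M06-2X/6-311+G(d,p), 31.2 kcal/mol at M06-2X/6-31G(d), 29.8 kcal/mol at PBE0-D3(BJ)/def2-TZVP and 32.2 kcal/mol at ωB97M-V/def2-TZVP. The blind forecast of 31.0 kcal/mol for the barrier in free energy (harmonic, 1 M) above the minimum at the reactant end of the path at ωB97M-V/def2-TZVP//B3LYP-D3(BJ)/def2-SVP in the gas phase turned out 1.2 kcal/mol too low, which counts as a hit.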